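The bonds to make and break in `CC[C-:5]([N+:4](C)=[CH2:9])[CH:1]=[C:3](C)[CH3:7]>>CC/[C:5]([N:4](C)[CH3:9])=[CH:1]/[C:3](C)=[CH2:7]` are H7-C9, which forms, and H7-C7, which breaks. H7 leaves the methyl carbon C7 on C3 and arrives at the methylene carbon C9 on N4. In the same step C7-C3 rises to a double bond, C1-C5 rises to a double bond, C3-C1 drops to a single bond and N4-C9 drops to a single bond, and the formal charges on N4 and C5 disappear. The reactant `[CH2:9]=[N+:4](C)[C-:5]([CH:1]=[C:3](C)[CH3:7])CC` carries an ethyl group on C5; the other member, `[CH2:9]=[N+:4](C)[C-:5]([CH:1]=[C:3](C)[CH3:7])CC(=O)OC`, carries a (methoxycarbonyl)methyl group at that position, and nothing else differs. C5 holds neither of the two bonds to H7, yet its bond to C1 is among those that change. One path from C5 runs through N4 to C9, the other through C1 and C3 to C7. What does a change at this position do to the barrier? What happens to the two bonds to H7 at the transition state? Where does each reaction end?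

For the energies, here the level is ωB97M-V/def2-TZVP//B3LYP-D3(BJ)/def2-SVP in the gas phase, energies are told in electronic energy and a barrier is measured from the reactant at its lowest located minimum, save where something else is named. From the ethyl member to the (methoxycarbonyl)methyl member the barrier in electronic energy above the reactant at its lowest located minimum at ωB97M-V/def2-TZVP//B3LYP-D3(BJ)/def2-SVP in the gas phase goes down by 1.4 kcal/mol, from 8.2 kcal/mol to 6.8 kcal/mol.

Now the transition states. Bond orders are Wiberg bond orders in the IAO basis and charges are IAO charges, at B3LYP-D3(BJ)/def2-SVP. N4 alone stands between C5 and C9. The bond to ask about next is H7-C9, and with it H7-C7, the bond that H7 is leaving. For the hydrogen in transit, H7-C7 at the transition state of the ethyl member, 1.28 Å, is shorter than H7-C9, 1.53 Å, and H7-C9 at the transition state of the (methoxycarbonyl)methyl member, 1.51 Å, is longer than H7-C7, 1.28 Å. How far has each bond come? At the transition state of the ethyl member, H7-C7 and H7-C9 are about equally far along, and H7-C7 and H7-C9 are about equally far along at the transition state of the (methoxycarbonyl)methyl member. Across the pair, the two members are about the same in the H7-C9 distance, the H7-C7 distance, the charge on H7 and the charge on C7, all at the transition state. Along the path, the transition state is early in both members. What charge sits on the atom taking up H7? The calculation has C9 with a charge of -0.32 e at the transition state of the ethyl member and C9 with a charge of -0.30 e at the transition state of the (methoxycarbonyl)methyl member.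

The products are `C=C(C)/C=C(/CC)N(C)C` and `C=C(C)/C=C(/CC(=O)OC)N(C)C`, and the reaction energy in electronic energy between the reactant and the product, each at its lowest located minimum at ωB97M-V/def2-TZVP//B3LYP-D3(BJ)/def2-SVP in the gas phase for the ethyl member, -25.0 kcal/mol, is higher than that for the (methoxycarbonyl)methyl member, -26.9 kcal/mol. The method used for the geometries has its own pair of barriers: the barrier in electronic energy above the reactant at its lowest located minimum at B3LYP-D3(BJ)/def2-SVP in the gas phase for the (methoxycarbonyl)methyl member, 4.5 kcal/mol, is lower than that for the ethyl member, 5.7 kcal/mol.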